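The bonds change in a ring of five atoms, drawn in `COC(=O)[C:3](C)=[N+:9]=[N-:4].C1[CH:6]=[CH:8]1>>COC(=O)[C@:3]1(C)[N:9]=[N:4][C@@H:8]2C[C@H:6]12`: C3, N9 and N4 of the diazo compound, and C6 and C8 of cyclopropene. In the diazo compound, C3 carries a methyl group and a methyl ester group, attached through the ester's carbonyl carbon, and is double-bonded to N9. N9 bears a formal positive charge and is double-bonded to the terminal nitrogen N4, which bears a formal negative charge. Cyclopropene is a ring of three carbons: C6 and C8 share the double bond, each with one hydrogen, and a methylene carbon links them. At one end of the three-atom chain, the new bond C3-C6 forms; at the other end, the new bond N4-C8 forms in the same step. C3-N9 drops to a single bond, and C6-C8 drops to a single bond. The product holds a new ring of five atoms with a nitrogen-nitrogen double bond, and the formal charges are gone. C3 now has four single bonds, and C6 and C8 each bear one end of the former diazo chain. Of this reaction's class 39 reactions are computed by us and summarised on a card (the numbers of one class's reactions, counted together); each is, as drawn, a 1,3-dipolar cycloaddition of a diazo compound to an alkene; these reactions all pair a diazo compound with an (E)-1,2-disubstituted alkene, a (Z)-1,2-disubstituted or trisubstituted alkene, a cyclopropene, or a doubly activated cyclic alkene; they have 9 to 12 non-hydrogen atoms in all. At ωB97M-V/def2-TZVP//B3LYP-D3(BJ)/def2-SVP in the gas phase, all energies are electronic; a barrier counts from the separated molecules. Eight of ten barriers of the card lie between 6.7 kcal/mol and 15.2 kcal/mol; the median is 10.6 kcal/mol. The card checks itself: one member is left out and estimated by the median of the rest, and so each in turn; the mean miss is 2.9 kcal/mol, and for 38% of the members the estimate comes within two kcal/mol. Made without this reaction, the estimate is 10.9 kcal/mol. Calculated, this reaction's barrier is 10.5 kcal/mol. This reaction's barrier falls inside the span of eight of ten of the card's barriers. The estimate came out 0.4 kcal/mol too high, a miss smaller than the card's mean error of 2.9 kcal/mol. At the saddle point, C3-C6: between 2.13 Å and 2.32 Å in eight of ten of the card's reactions, 2.21 Å by the card's estimate, 2.29 Å in the calculation; N4-C8: between 2.16 Å and 2.43 Å in eight of ten of the card's reactions, 2.30 Å by the card's estimate, 2.31 Å in the calculation.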